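`CC(=O)c1ccc(S[C:8]([O:6][CH2:7][CH:1]=[CH2:2])=[S:9])cc1`

I start with the drawing. C8 carries three neighbours: O6, S9 and a second sulfur that bears a benzene ring. That ring has an acetyl group opposite the sulfur. S9 is double-bonded to C8. O6 carries the allyl group: C7 is the methylene next to oxygen, C1 is the middle carbon, and C2 is the terminal methylene end, double-bonded to C1. So S9 and C2 sit at the two ends of one chain: S9, C8, O6, C7, C1, C2.

I write the step down: `CC(=O)c1ccc(S[C:8]([O:6][CH2:7][CH:1]=[CH2:2])=[S:9])cc1>>CC(=O)c1ccc(S[C:8](=[O:6])[S:9][CH2:2][CH:1]=[CH2:7])cc1`

The step drawn here, read from left to right, is a concerted [3,3] rearrangement of an O-allylic thiono compound to the S-allylic thiolo compound.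

Now I commit to the bookkeeping. S9-C2 forms and O6-C7 breaks. C8-O6 rises to a double bond, and C7-C1 rises to a double bond. S9-C8 drops to a single bond, and C1-C2 drops to a single bond. At the transition state the reacting atoms form a ring of six atoms, and its shape is a boat.

What would the structures alone lead one to expect? The forecaster reasoned that a weak carbon-sulfur double bond would give way to a much stronger carbon-oxygen double bond. It reasoned that this strong driving force should place the transition state early. Bond-breaking should run ahead, and the forecaster reasoned that the cleavage of O6-C7 would open an incipient allyl cation. The new bond at the large, soft sulfur should form at a long distance. O6-C7 would then change before S9-C2. The boat should cost energy, and the acetyl group should add a little to the barrier. The forecaster guessed a figure for the barrier on that footing. The forecaster expected a single stage with no intermediate.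

I turn to the calculation. For the numbers, energies are given in electronic energy at B3LYP-D3(BJ)/def2-SVP in the gas phase, unless something else is named, and a barrier is counted from the minimum at the reactant end of the path. By bond order is meant the Wiberg bond order in the IAO basis, by charge the IAO charge.

My eye goes to S9-C2 and O6-C7. 4% into the stretch of the path in which the bonds change, the electronic energy at B3LYP-D3(BJ)/def2-SVP in the gas phase stands at 15.0 kcal/mol above the minimum at the reactant end of the path; S9-C2 is 2.81 Å long (bond order 0.06), O6-C7 is 1.52 Å long (0.82).

Where does the transition state lie? The transition state comes at 35% of the stretch of the path in which the bonds change. For its position, the blind forecast that the transition state would be early does not hold: judged by how far the bond changes have come at the transition state, 41% on average (under 40% early, over 60% late), the transition state is central; the per cent of the stretch says where it lies on the way, which is another measure.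

How high is the saddle point? The calculation gives a 30.0 kcal/mol barrier in electronic energy above the minimum at the reactant end of the path at ωB97M-V/def2-TZVP//B3LYP-D3(BJ)/def2-SVP in the gas phase. Next comes a 24.7 kcal/mol barrier in electronic energy above the minimum at the reactant end of the path at B3LYP-D3(BJ)/def2-SVP in the gas phase. The blind forecast of 28.0 kcal/mol for the barrier in electronic energy above the minimum at the reactant end of the path at B3LYP-D3(BJ)/def2-SVP in the gas phase lies 3.3 kcal/mol over the calculated value.

Do the two bonds change together or one after the other? O6-C7 is half changed at 34% of the stretch of the path in which the bonds change, and S9-C2 is half changed at 50% of that stretch. At the transition state, S9-C2 is less advanced than O6-C7. As to the sequence, the blind forecast that O6-C7 would change before S9-C2 along the path has the numbers leaning for it: they put O6-C7 ahead, though not by enough on every measure for a firm call. The forecast that the path would run in one stage holds: along the path the bonds change in one stage.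

I go on down the path and check S9-C2 and O6-C7 once more. 75% into the stretch of the path in which the bonds change, the electronic energy at B3LYP-D3(BJ)/def2-SVP in the gas phase stands at 13.3 kcal/mol above the minimum at the reactant end of the path; S9-C2 is 2.23 Å long (bond order 0.73), O6-C7 is 2.31 Å long (0.07).

The point at 75% of that stretch is not the path's end: its energy stands 27.1 kcal/mol above the minimum at the product end of the path. The step as a whole has a reaction energy of -13.8 kcal/mol in electronic energy between the minima at the two ends of the path at B3LYP-D3(BJ)/def2-SVP in the gas phase.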